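`CC(=O)c1ccc([C:9](=[O:3])[CH:1]=[C:7]=[O:6])cc1.CO[C:10]#[CH:4]>>CO[c:10]1[o:3][c:9](-c2ccc(C(C)=O)cc2)[cH:1][c:7](=[O:6])[cH:4]1`

`CC(=O)c1ccc([C:9](=[O:3])[CH:1]=[C:7]=[O:6])cc1.C[C:10]#[CH:4]>>CC(=O)c1ccc(-[c:9]2[o:3][c:10](C)[cH:4][c:7](=[O:6])[cH:1]2)cc1`

The two reactions shown share their class: either one, taken from left to right as drawn, is a [4+2] cycloaddition of an alpha-oxoketene with an alkyne to a 4H-pyran-4-one.

Same in both reactions: the left-hand side holds one alpha-oxoketene, in which C9 carries O3 as a ketone carbonyl and also a benzene ring with an acetyl group para to it. C9 is joined to C1, and C1 is double-bonded to C7, the ketene carbon bearing O6. Beside it stands a terminal alkyne, C10 triple-bonded to C4, with a hydrogen on C4. The right-hand side of each member is a single molecule with a six-membered ring. That ring runs C10, O3, C9, C1, C7, C4, with O6 on C7 outside the ring. The bonds that the right-hand side has and the left-hand side has not are O3-C10 and C7-C4, the same two in the methoxy member and the methyl member. No bond between two atoms is gone as drawn. Four bonds change their drawn multiplicity: O3-C9 drops to a single bond, C1-C7 drops to a single bond, C9-C1 rises to a double bond, and the C10-C4 triple bond is a double bond in the ring. The one group that is changed is the substituent on C10: a methoxy group, joined through its oxygen, in the methoxy member, and a methyl group in the methyl member. On the left-hand side it sits on the alkyne carbon C10, directly on an atom whose bonds change, and next to C4. On the right-hand side it sits on the same atom, now a ring carbon bonded to O3 and C4.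

The four reaction energies are electronic energies, computed for the gas phase; for both members the reaction energy is taken between the separate, relaxed molecules of the two sides, right-hand side less left-hand side; reaction energies are ranked with their signs, the more negative being the lower, and not ranked at 1.0 kcal/mol or less apart; structures are not part of the comparison: reactants and products are those optimised at B3LYP-D3(BJ)/def2-SVP for both levels.

The methoxy member has a reaction energy of -76.1 kcal/mol at B3LYP-D3(BJ)/def2-SVP, the methyl member one of -63.9 kcal/mol; the two differ by 12.2 kcal/mol, with the methoxy member the lower.

The methoxy member's reaction energy at B3LYP-D3(BJ)/def2-TZVP amounts to -68.9 kcal/mol, the methyl member's to -56.7 kcal/mol: a difference of 12.2 kcal/mol, and the methoxy member lies lower.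

Run the methyl member's reaction forwards and the methoxy member's backwards, on paper: the energy of that exchange is the methyl member's reaction energy less the methoxy member's.

As the level changes, the methoxy member's reaction energy shifts by +7.2 kcal/mol, the methyl member's by +7.2 kcal/mol; the difference is +12.2 kcal/mol both times: unchanged to the tenth.

For 333 pairs from 229 reactions of the class, a reaction energy shifts by 7.8 kcal/mol in the median, a difference by 0.3 kcal/mol (sizes only); eight in ten differences change by 0.7 kcal/mol at most; of 217 pairs with a lower member at B3LYP-D3(BJ)/def2-SVP, that member is still the lower at B3LYP-D3(BJ)/def2-TZVP in 210, the other one in none, and the call is too close in 7; this pair is part of that count.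

For one more pair from the class, the difference at B3LYP-D3(BJ)/def2-SVP serves as the estimate at B3LYP-D3(BJ)/def2-TZVP, to within 0.7 kcal/mol eight times out of ten; the lower member stays the lower in 210 of 217 pairs that can be ranked; one reaction energy alone shifts by 7.8 kcal/mol in the median, at least double the 0.3 kcal/mol of a difference; the counts compare one setting with the other and give no verdict on either level.

In this pair the difference is the same to the tenth at both settings, within the rule's 0.7 kcal/mol; the ranking is the same both times: the methoxy member lies lower at B3LYP-D3(BJ)/def2-SVP and at B3LYP-D3(BJ)/def2-TZVP.

How often such an estimate holds was counted on some computed cases of the class; for further cases it may hold less often.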